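Note to self on this step. The forecaster had the drawn reaction `O=C1CC[N+:7](=[CH2:3])[N-:9]1.C1CC1[C:2]#[CH:4]>>O=C1CC[N:7]2[CH2:3][CH:4]=[C:2](C3CC3)[N:9]12` in front of it, plus the bonds that change, the level and the medium. It had none of the calculation's numbers: no energy, no length, no bond order.

The step drawn here, read from left to right, is a 1,3-dipolar cycloaddition of an azomethine imine to an alkyne.

Partner A is `[CH2:3]=[N+:7]1CCC(=O)[N-:9]1`, which bears C3, N7 and N9, and partner B is `[CH:4]#[C:2]C1CC1`, which bears C2 and C4.

Reading the drawing first: the ring of partner A holds five atoms, namely the carbonyl carbon, two methylene carbons, N7 and N9. N7 carries the plus charge and the double bond to the exocyclic carbon C3. N9 carries the minus charge and is bonded to the carbonyl carbon. Partner B has a triple bond between C2 and C4, with the cyclopropyl group on C2 and a hydrogen on C4. C3-C4 and N9-C2 form in this step, and C3-N7 drops to a single bond. C4 and C2 end up joined by a double bond. The drawn product has two five-membered rings fused at the nitrogen-nitrogen bond.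

The forecaster reasoned that this kind of dipole would be fairly reactive. It thought the alkyne would be unactivated but small. It argued that lost conjugation in the dipole would cost energy, and that bending the linear alkyne would cost some too. It assumed the ring would keep the dipole locked in a reactive conformation. The forecaster guessed a figure for the barrier from that weighing.

The forecaster reasoned that C3 would be the electrophilic end of the dipole and that C4 would be the nucleophilic end of the alkyne. It judged that this carbon-carbon contact would be the dominant frontier interaction, and that C3-C4 would be noticeably more advanced than N9-C2. Both forming bonds should still be long at the transition state. It expected a geometry closer to the reactants than to the product, and it concluded that the transition state would be early. The forecaster guessed a distance for each of the two forming bonds.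

Now the calculation. It locates a saddle point with a single imaginary frequency of 386i cm-1.

The optimised saddle point has C3-C4 measuring 2.13 Å at the transition state. The forecast of 2.20 Å for C3-C4 proved 0.07 Å too long, which counts as a hit. On the nitrogen side there is N9-C2 measuring 2.42 Å. The forecast of 2.50 Å for N9-C2 proved 0.08 Å too long, which counts as a hit. For scale, the path ends with C3-C4 measuring 1.51 Å at the product end of the path and N9-C2 measuring 1.40 Å.

Next the bonding itself. By bond order is meant the Wiberg bond order in the IAO basis, by charge the IAO charge, at B3LYP-D3(BJ)/def2-SVP. The saddle point carries C3-C4 with a bond order of 0.37 at the transition state and N9-C2 with a bond order of 0.20. Alongside them stand C3-N7 with a bond order of 1.39 and C4-C2 with a bond order of 2.47. Along the path the bonds change in one stage, and along the path C3-C4 changes before N9-C2. Now the motion across the saddle. Of the stretching of the two forming bonds in the imaginary mode, C3-C4 makes up 78%.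

How far has each forming bond come? C3-C4 has made 36% of its change in bond order at the transition state, and N9-C2 has made 19% of its change in bond order. On average the two forming bonds stand at 28% of their change in bond order. The blind forecast that the transition state would be early holds: the transition state is early.

Now the energies. The level is ωB97M-V/def2-TZVP//B3LYP-D3(BJ)/def2-SVP in the gas phase, the energies are given in electronic energy and a barrier is counted from the separated molecules, unless something else is named. The whole step comes with a reaction energy that comes to -58.9 kcal/mol between the separate, relaxed molecules of the two sides, in electronic energy at ωB97M-V/def2-TZVP//B3LYP-D3(BJ)/def2-SVP in the gas phase.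

Getting each partner into its saddle-point shape has a price. Partner A carries an electronic distortion energy of partner A of 12.0 kcal/mol at B3LYP-D3(BJ)/def2-SVP in the gas phase. Partner B carries an electronic distortion energy of partner B of 9.0 kcal/mol at B3LYP-D3(BJ)/def2-SVP in the gas phase. Set against those stands an electronic interaction energy of -17.6 kcal/mol between the two distorted partners at the transition state at B3LYP-D3(BJ)/def2-SVP in the gas phase. The 12.0 kcal/mol of electronic energy to distort partner A, the 9.0 kcal/mol of electronic energy to distort partner B and the electronic interaction energy of -17.6 kcal/mol between them add up to the barrier of 3.4 kcal/mol in electronic energy above the separated molecules at B3LYP-D3(BJ)/def2-SVP in the gas phase.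

Last question: how high is the barrier? Keeping the structures of the saddle point and of the minima on both sides as B3LYP-D3(BJ)/def2-SVP gave them, the barrier in electronic energy above the separated molecules in the gas phase is 3.4 kcal/mol at B3LYP-D3(BJ)/def2-SVP, 10.3 kcal/mol at B3LYP/6-31G(d), 2.1 kcal/mol at PBE0-D3(BJ)/def2-SVP, 6.0 kcal/mol at ωB97X-D/def2-SVP and 8.3 kcal/mol at ωB97M-V/def2-TZVP. The blind forecast of 15.0 kcal/mol for the barrier in electronic energy above the separated molecules at ωB97M-V/def2-TZVP//B3LYP-D3(BJ)/def2-SVP in the gas phase proved 6.7 kcal/mol too high.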